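Which bonds have to be made and broken to get from the left side to the right side of `CC(C)(C)[C:7]#[N+:4][CH-:9]/[CH:6]=[N:3]/C>>CC(C)(C)[c:7]1[n:3](C)[cH:6][cH:9][n:4]1`?

The step drawn here, read from left to right, is a ring closure of a C-imidoyl nitrile ylide to an imidazole.

One bond has to be made, C7-N3, and the drawing marks no bond as broken. On the left stands one open-chain molecule, `C/[N:3]=[CH:6]/[CH-:9][N+:4]#[C:7]C(C)(C)C`. Its C7 bears a tert-butyl group and is joined to N4 by a triple bond. N4 carries the formal positive charge, and C9, a CH carbon, carries the formal negative charge. C6 is a CH carbon with a double bond to N3, the imine nitrogen, which bears a methyl group. On the right stands again one molecule, `C[n:3]1[cH:6][cH:9][n:4][c:7]1C(C)(C)C`, a neutral five-membered ring of C7, N3, C6, C9 and N4. The new C7-N3 bond closes that ring and joins the carbon with the tert-butyl group to the nitrogen with the methyl group. In a drawing of the ring with localised bonds, C6-N3 drops to a single bond, C9-C6 rises to a double bond, and C7-N4 goes from triple to double. Neither formal charge remains on the right.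

In this class one molecule becomes another; everything here is at B3LYP-D3(BJ)/def2-SVP in the gas phase, the geometries and harmonic frequencies too; a reaction energy here is the product side's energy less the reactant side's, taken between the reactant and the product, each at its lowest located minimum; 298.15 K, every species an ideal gas at 1 atm; the entropy term means minus the temperature times the entropy of the product side less that of the reactant side, so lost entropy shows as a plus. In electronic energy the reaction energy is -55.4 kcal/mol, in free energy -50.4 kcal/mol: this step's correction comes to +5.0 kcal/mol. Zero-point energy and thermal enthalpy give +2.0 kcal/mol of the correction, the entropy term +3.0 kcal/mol. Whatever the class, over 17,607 computed steps in which one molecule becomes another, the largest with 26 non-hydrogen atoms, the correction has a median of +0.1 kcal/mol, and four in five lie between -1.6 kcal/mol and +3.1 kcal/mol; for any such step of a class not counted here the rule by the count of molecules lets the electronic reaction energy stand as the estimate; margin 3.0 kcal/mol. Taken by itself, this class has 77 counted steps with a median correction of +4.9 kcal/mol, and +3.8 kcal/mol to +5.8 kcal/mol holds four in five; the step told here stands inside that range. With the class known, add 4.9 kcal/mol to a further step's electronic reaction energy to get the one in free energy, with a margin of 1.1 kcal/mol, and at least four in five of the counted corrections lie that near the median; such a margin covers the correction alone and says nothing of how accurate either reaction energy is. On this step the rule by the count of molecules adds nothing: -55.4 kcal/mol against -50.4 kcal/mol computed, 5.0 kcal/mol apart, outside the count's margin of 3.0 kcal/mol. By the class's rule the estimate is -55.4 kcal/mol plus 4.9 kcal/mol, or -50.5 kcal/mol: a gap of 0.1 kcal/mol to the computed -50.4 kcal/mol, inside that rule's margin of 1.1 kcal/mol; here the class's rule comes nearer. This step's electronic reaction energy is better taken from ωB97M-V/def2-TZVP, which on the same geometries gives -63.0 kcal/mol.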